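What sits on the reacting atoms? I read it off the drawing: `CC/[CH:9]=[N+:3](\C)[CH2-:1].CO[C:2](C)=[CH2:6]>>CC[C@@H:9]1[N:3](C)[CH2:1][CH2:6][C@:2]1(C)OC`. C9 carries an ethyl group and one hydrogen. N3 carries a methyl group and a formal positive charge. C1 is a bare methylene end with a formal negative charge. On the alkene, C2 carries a methoxy group and a methyl group. C6 is a bare methylene end. So two bonds must form, C9-C2 and C1-C6, and a five-membered ring closes. C9-N3 drops to a single bond, and so does C2-C6.

The step drawn here, read from left to right, is a 1,3-dipolar cycloaddition of an azomethine ylide to an alkene.

What height would one expect from these structures? The forecaster reasoned that the ylide is a very reactive dipole with a high-lying filled orbital, and that it prefers electron-poor partners. The methoxy group should push electron density into the double bond, and that should make the barrier higher than for an electron-poor alkene. The new quaternary centre at C2 should add a further cost. Even so, the forecaster expected an accessible barrier, since the ylide carries no withdrawing group. As for the end of the step, it reasoned that two pi bonds are traded for two sigma bonds. The charged ylide should become a neutral amine with a closed ring, and the step should run strongly downhill. The ring and the quaternary carbon should eat some of that gain, and the result should sit slightly short of a bare ethylene partner.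

I want the height of the climb now. Here the level is ωB97M-V/def2-TZVP//B3LYP-D3(BJ)/def2-SVP in the gas phase, energies are told in electronic energy and a barrier is measured from the separated molecules, save where something else is named. The calculation finds a barrier of 3.7 kcal/mol in electronic energy above the separated molecules at ωB97M-V/def2-TZVP//B3LYP-D3(BJ)/def2-SVP in the gas phase. The blind forecast of 14.0 kcal/mol for the barrier in electronic energy above the separated molecules at ωB97M-V/def2-TZVP//B3LYP-D3(BJ)/def2-SVP in the gas phase proved 10.3 kcal/mol too high.

I commit to that value and change the kind of energy. With zero-point energy I reach a barrier of 4.9 kcal/mol in electronic energy with zero-point energy above the separated molecules at ωB97M-V/def2-TZVP//B3LYP-D3(BJ)/def2-SVP in the gas phase. Enthalpy comes next, with a barrier of 4.3 kcal/mol in enthalpy above the separated molecules at ωB97M-V/def2-TZVP//B3LYP-D3(BJ)/def2-SVP in the gas phase. Free energy brings a barrier of 17.8 kcal/mol in free energy (harmonic, 1 atm) above the separated molecules at ωB97M-V/def2-TZVP//B3LYP-D3(BJ)/def2-SVP in the gas phase. Treating the low modes separately, I reach a barrier of 18.2 kcal/mol in free energy (low modes after Grimme, 1 atm) above the separated molecules at ωB97M-V/def2-TZVP//B3LYP-D3(BJ)/def2-SVP in the gas phase.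

A standard state is the fixed reference concentration of every species at which a free energy is quoted. With the molar standard state I have a barrier of 16.0 kcal/mol in free energy (harmonic, 1 M) above the separated molecules at ωB97M-V/def2-TZVP//B3LYP-D3(BJ)/def2-SVP in the gas phase. The separate low-mode treatment on that state gives a barrier of 16.4 kcal/mol in free energy (low modes after Grimme, 1 M) above the separated molecules at ωB97M-V/def2-TZVP//B3LYP-D3(BJ)/def2-SVP in the gas phase.

So far I have counted from the separated molecules. The two partners also form a complex, and I can start there. From that complex I find a barrier of 4.8 kcal/mol in electronic energy above the complex of the two partners at ωB97M-V/def2-TZVP//B3LYP-D3(BJ)/def2-SVP in the gas phase. The free-energy count from there comes to a barrier of 8.1 kcal/mol in free energy (harmonic, 1 atm) above the complex of the two partners at ωB97M-V/def2-TZVP//B3LYP-D3(BJ)/def2-SVP in the gas phase.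

Where does the step lead?

The path shows a -59.1 kcal/mol reaction energy in electronic energy between the minima at the two ends of the path at B3LYP-D3(BJ)/def2-SVP in the gas phase. The path has a -67.1 kcal/mol reaction energy in electronic energy between the minima at the two ends of the path at ωB97M-V/def2-TZVP//B3LYP-D3(BJ)/def2-SVP in the gas phase. The step has a -70.1 kcal/mol reaction energy in electronic energy between the separate, relaxed molecules of the two sides at ωB97M-V/def2-TZVP//B3LYP-D3(BJ)/def2-SVP in the gas phase. The blind forecast of -52.0 kcal/mol for the reaction energy in electronic energy between the separate, relaxed molecules of the two sides at ωB97M-V/def2-TZVP//B3LYP-D3(BJ)/def2-SVP in the gas phase proved 18.1 kcal/mol too high.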